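The forecaster saw the structures, the bonds that change and what was asked, and it saw no number from the calculation. Let us put the same drawing on the board: `CC[C@@H:1](CC(C)C)[C:8](=O)[CH:4]=[N+:5]=[N-:2]>>CC[C@@H:1](CC(C)C)[CH:4]=[C:8]=O.[N:5]#[N:2]`. As drawn, from left to right, this step is a Wolff rearrangement.

We read the left side slowly. C8 is the carbonyl carbon, and it carries C1 on one side and C4 on the other. C1 is a secondary carbon bearing an ethyl group and an isobutyl group. C4 is the diazo carbon, with one hydrogen and the chain of N5 and N2. On the right side C1 sits on C4, C8 is the central carbon of a ketene, and N5 and N2 have gone off as dinitrogen. So C1-C4 forms, while C1-C8 and C4-N5 break, and C8-C4 rises to a double bond.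

What would one predict from this alone? The forecaster reasoned that the carbonyl on C4 would leave C4-N5 weak and polarized. It reasoned that a branched carbon like C1 should migrate well. The forecaster thought the oxygen would push electron density into C8 as C1 departed. The forecaster judged that a strongly downhill product side would ease the barrier somewhat. It argued that cleaving a carbon-nitrogen bond and a carbon-carbon bond should still demand energy. The forecaster guessed a gas-phase barrier from these considerations. The forecaster expected dinitrogen to be largely detached at the transition state. It expected the carbon shift to lag. C1-C4 was expected to stay long, and C1-C8 was expected to be stretched only moderately beyond a normal single bond. The forecaster concluded that a departure far along and a shift partway would make the transition state central.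

Now we turn to the optimised saddle point. For the forming bond the calculation has C1-C4 at 1.52 Å at the product end of the path and C1-C4 at 2.25 Å at the transition state. On this distance, the forecast of 2.10 Å for C1-C4 was 0.15 Å too short, which counts as a hit. The migrating carbon's bond to C8 starts from C1-C8 at 1.53 Å at the reactant end of the path and reaches C1-C8 at 1.61 Å at the transition state. The forecast of 1.66 Å for C1-C8 was 0.05 Å too long, which counts as a hit. Next comes the bond to nitrogen, with C4-N5 at 1.31 Å at the reactant end of the path and C4-N5 at 2.09 Å at the transition state.

Distances alone leave us wanting a measure of progress, and here is ours: charges are IAO charges and bond orders are Wiberg bond orders in the IAO basis, at B3LYP-D3(BJ)/def2-SVP. At the saddle point we write up a C1-C4 bond order of 0.17 at the transition state and a C4-N5 bond order of 0.27. The bond order of C1-C8 at the transition state, 0.77, is larger than that of C4-N5, 0.27. The other two changing bonds stand at a C8-C4 bond order of 1.41 at the transition state and an N5-N2 bond order of 2.89. Beside the bond orders we set the charges, atom by atom. N5 carries a charge of 0.26 e on N5 at the reactant end of the path and a charge of 0.03 e on N5 at the transition state. C4 carries a charge of -0.29 e on C4 at the reactant end of the path and a charge of -0.24 e on C4 at the transition state.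

We can now put each bond on a scale. C4-N5 has made 80% of its change in bond order. C1-C4 has made 17% of its change in bond order, and C1-C8 has made 19% of its change in bond order. The three forming and breaking bonds have made 39% of their change in bond order on average. The blind forecast that the transition state would be central does not hold: this is an early transition state. Along the path C1-C4 lags behind C4-N5, and along the path C1-C8 lags behind C4-N5. Along the path the bonds change in one stage.

That leaves the energy, and we fix our terms for it: barriers are counted from the reactant at its lowest located minimum; unless something else is named they are given in electronic energy, in the gas phase, at ωB97M-V/def2-TZVP//B3LYP-D3(BJ)/def2-SVP. For the overall step the calculation has a reaction energy in electronic energy between the separate, relaxed molecules of the two sides at ωB97M-V/def2-TZVP//B3LYP-D3(BJ)/def2-SVP in the gas phase that comes to -32.4 kcal/mol. We finish with the climb to the saddle point, where the barrier in electronic energy above the reactant at its lowest located minimum in the gas phase, always with the saddle point and the minima on both sides as optimised at B3LYP-D3(BJ)/def2-SVP, comes to 41.8 kcal/mol at B3LYP-D3(BJ)/def2-SVP, 39.3 kcal/mol at B3LYP/6-31G(d), 39.3 kcal/mol at M06-2X/6-31G(d), 37.4 kcal/mol at M06-2X/def2-TZVP and 33.7 kcal/mol at ωB97M-V/def2-TZVP. The blind forecast of 29.0 kcal/mol for the barrier in electronic energy above the reactant at its lowest located minimum at ωB97M-V/def2-TZVP//B3LYP-D3(BJ)/def2-SVP in the gas phase was 4.7 kcal/mol too low.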